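What is the barrier of this step in two kinds of calculation, and what do I allow for on a next step of its class?

The groups on and next to the reacting atoms can be read straight off the reaction as drawn: `CC(=O)OC[C:7](=[CH2:3])[CH-:9][N+:8](C)=[CH2:6]>>CC(=O)OC[C:7]1=[CH:9][N:8](C)[CH2:6][CH2:3]1`. As drawn, from left to right, this step is a 1,5-electrocyclisation of a C-vinyl azomethine ylide.

Let us go through the reactant patiently. C7 carries an acetoxymethyl group, a methylene attached to the oxygen of an acetate ester. C7 also has a double bond to C3, an unsubstituted methylene end, and a single bond to C9. C9 bears one hydrogen and the formal negative charge, and it links C7 to N8. N8 bears the formal positive charge and a methyl group, and it has a double bond to C6, a second unsubstituted methylene end. The chain of reacting atoms therefore runs C3, C7, C9, N8, C6, with a methylene group at each terminus. The bonds of the ester group stand outside the change, and so does the bond from N8 to its methyl group.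

Now the bonds that change. The two termini meet: C6-C3 forms, and it is the one new bond of the step. C9-C7 rises to a double bond. N8-C6 drops to a single bond. C7-C3 drops to a single bond.

The product has a new five-membered ring containing one nitrogen. In it, C7 keeps the acetoxymethyl group, C9 keeps its one hydrogen, N8 keeps its methyl group and is neutral, and C3 and C6 are methylene groups bonded to each other.

Barriers from the reactant at its lowest located minimum, in electronic energy, in the gas phase, on geometries optimised at B3LYP-D3(BJ)/def2-SVP. This step's barrier reads 10.3 kcal/mol at B3LYP-D3(BJ)/def2-SVP and 9.4 kcal/mol at ωB97M-V/def2-TZVP, a move by -0.9 kcal/mol. Eight of ten of the 93 steps of its class computed alike show a move between -1.9 kcal/mol and -0.6 kcal/mol, with a median of -1.6 kcal/mol: this step lies inside that span. A next step of this class computed alike: its barrier at B3LYP-D3(BJ)/def2-SVP plus the class's median, give or take 1.0 kcal/mol, is what to expect at ωB97M-V/def2-TZVP: it held in eight of ten or more of these steps. On this step itself 10.3 kcal/mol with the median added gives 8.7 kcal/mol, 0.7 kcal/mol from the 9.4 kcal/mol at ωB97M-V/def2-TZVP: within that allowance; taken as it is, the barrier at B3LYP-D3(BJ)/def2-SVP misses that at ωB97M-V/def2-TZVP by 0.9 kcal/mol; this step is one of the 93 steps counted.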